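I start with the drawing: `[CH2:5]=[CH:8][O-:4].C[C:9]1=[CH:3]CC[C:2]1=[O:10]>>C[C:9]1=[C:2]([O-:10])CC[C@H:3]1[CH2:5][CH:8]=[O:4]`. I take the left partner first. C5 is a bare methylene end, double-bonded to C8. C8 carries one hydrogen and O4, and O4 holds the negative charge. Now the right partner. It is a five-membered ring with a carbonyl group and one methyl group. C3 carries one hydrogen and is double-bonded to C9. C9 carries the methyl group and is joined to C2. C2 is the carbonyl carbon, double-bonded to O10.

Now I go from the left side of the drawing to the right. C5-C3 forms. C8-O4 rises to a double bond. C5-C8 drops to a single bond. C3-C9 drops to a single bond. C9-C2 rises to a double bond. C2-O10 drops to a single bond. The negative charge has moved from O4 to O10. As drawn, from left to right, this step is a Michael addition of an enolate or phenolate through carbon.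

So I have the bonds. Three questions remain. How high is the barrier? From where do I count it? What happens to the number when the structures stay and the level changes?

I take the height now, and for that I need a convention: unless something else is named, an energy here is an electronic energy at ωB97M-V/def2-TZVP on geometries from B3LYP-D3(BJ)/ma-def2-SVP (with p functions on hydrogen) in a conductor-like polarizable continuum model of dimethyl sulfoxide, and a barrier is counted from the separated molecules; the geometries were optimised in that medium too. For forming C5-C3, the calculation finds a barrier of 9.7 kcal/mol in electronic energy above the separated molecules at ωB97M-V/def2-TZVP//B3LYP-D3(BJ)/ma-def2-SVP (with p functions on hydrogen) in a conductor-like polarizable continuum model of dimethyl sulfoxide.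

Next I move the zero. The same saddle point carries a barrier of 12.7 kcal/mol in electronic energy above the complex of the two partners at ωB97M-V/def2-TZVP//B3LYP-D3(BJ)/ma-def2-SVP (with p functions on hydrogen) in a conductor-like polarizable continuum model of dimethyl sulfoxide.

I want the distance between the two zeros on the level of the geometry itself. Counted from the complex of the two partners the barrier in electronic energy at B3LYP-D3(BJ)/ma-def2-SVP (with p functions on hydrogen) in a conductor-like polarizable continuum model of dimethyl sulfoxide is 2.4 kcal/mol higher than counted from the separated molecules. Keep basis-set superposition in mind: with a double-zeta basis, partners that sit close use each other's basis functions, so the complex and the saddle point both come out a few kcal/mol too low relative to the separated molecules.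

That is the zero dealt with, and I put it aside. My third question is still open. I now freeze the structures and change only the method. Keeping the structures of the saddle point and of the minima on both sides as B3LYP-D3(BJ)/ma-def2-SVP (with p functions on hydrogen) gave them, the barrier in electronic energy above the separated molecules in a conductor-like polarizable continuum model of dimethyl sulfoxide is 4.5 kcal/mol at B3LYP-D3(BJ)/ma-def2-SVP (with p functions on hydrogen), 5.5 kcal/mol at B3LYP-D3(BJ)/def2-TZVP, 8.2 kcal/mol at M06-2X/def2-TZVP, 9.5 kcal/mol at ωB97X-D/def2-TZVP and 9.7 kcal/mol at ωB97M-V/def2-TZVP.

One thing is left: where does the step lead? The step has a -6.8 kcal/mol reaction energy in electronic energy between the minima at the two ends of the path at B3LYP-D3(BJ)/ma-def2-SVP (with p functions on hydrogen) in a conductor-like polarizable continuum model of dimethyl sulfoxide. It also shows a -7.8 kcal/mol reaction energy in electronic energy between the minima at the two ends of the path at ωB97M-V/def2-TZVP//B3LYP-D3(BJ)/ma-def2-SVP (with p functions on hydrogen) in a conductor-like polarizable continuum model of dimethyl sulfoxide.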